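`COC(=O)Oc1cc[c:1]([N:7]=[N+:9]=[N-:4])[n:5]c1`

One bond to make, N5-N4, and nothing to break as drawn. N5 is the pyridine nitrogen and N4 is the terminal nitrogen of the azide group, so the far end of the azide chain closes onto the ring nitrogen beside the carbon that carries it.

Reactant with labels: `COC(=O)Oc1cc[c:1]([N:7]=[N+:9]=[N-:4])[n:5]c1`. Plain: `COC(=O)Oc1ccc(N=[N+]=[N-])nc1`. It is a pyridine with two substituents. The azide group sits on C1, directly beside N5. C1 is bonded to N7, N7 to N9, and N9 to N4. As drawn, N9 carries the formal plus charge and N4 the formal minus charge. N5 has two bonds to neighbouring heavy atoms, C1 and one ring carbon bearing hydrogen. The other substituent is a methyl carbonate group, attached through oxygen to a ring carbon. That carbon is separated from N5 by one ring carbon bearing hydrogen and from C1 by two such carbons. Neither substituent is on N5 itself.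

Product with labels: `COC(=O)Oc1cc[c:1]2[n:7][n:9][n:4][n:5]2c1`. Plain: `COC(=O)Oc1ccc2nnnn2c1`. It has the same atoms, so it is an isomer of the reactant. The drawing now has two fused rings, a six-membered ring and a five-membered tetrazole ring. The new ring runs C1, N7, N9, N4, N5, and C1 and N5 are the two atoms it shares with the old pyridine ring. C1-N7, a single bond in the reactant, gains double-bond character. N5 is now a ring-fusion atom with three bonds, to C1, to N4 and to its ring carbon. The formal charges of the azide group are gone as drawn. The methyl carbonate group stays on its original carbon, on the six-membered ring, still one ring carbon away from N5.

As drawn, this reaction is an azide-tetrazole ring closure; a card of that class is counted over 53 such reactions that we have computed ourselves, each with a path that joins its two ends; all of them start from a 2-azidopyridine with a group at position 5. Energies are electronic energies at ωB97M-V/def2-TZVP//B3LYP-D3(BJ)/def2-SVP in the gas phase; a barrier counts from the minimum at the reactant end of the path. From 19.9 kcal/mol to 20.5 kcal/mol run the middle eight tenths of the card's barriers; the median of all is 20.2 kcal/mol. As an estimate for a member left out, the median of the others has a mean absolute error of 0.2 kcal/mol; for 100% of the members it lies within two kcal/mol. The card's estimate for this reaction, made without it, comes to 20.2 kcal/mol. Its calculated barrier is 20.6 kcal/mol. This barrier lies at the upper edge of the span in which eight of ten of the card's barriers lie. The estimate missed by 0.4 kcal/mol, too low; that is about as large as the card's mean error of 0.2 kcal/mol. At the saddle point, N5-N4 measures 1.97 Å to 1.98 Å in eight of ten of the card's reactions, 1.98 Å by the card's estimate and 1.96 Å in the calculation. The saddle point is early, judged by how far the bond changes have come.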